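What do these two molecules carry at their reacting atoms, and which bonds are new on the product side?

Take the drawing as it stands: `CC(C)[C:5]#[N+:3][O-:6].CC(=O)[C:7]#[CH:2]>>CC(=O)[c:7]1[c:5](C(C)C)[n:3][o:6][cH:2]1`. An isopropyl group sits on C5, an acetyl group sits on C7, and C2 carries one hydrogen.

The step drawn here, read from left to right, is a 1,3-dipolar cycloaddition of a nitrile oxide to an alkyne.

The molecule with the isopropyl group is the nitrile oxide: C5 is triply bonded to N3, N3 carries a formal positive charge, and O6, bonded to N3, carries a formal negative charge. The other molecule on the left is the alkyne, a methyl ketone with a triple bond between C7 and C2, and C2 is its terminal carbon. On the right stands one molecule, an isoxazole: a ring of five atoms, read round as C7, C5, N3, O6 and C2. Two bonds are new, C5-C7 and O6-C2. No bond breaks. The triple bond C5-N3 drops to a double bond, and the triple bond C7-C2 drops to a double bond. The product carries no formal charge on N3 or O6.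

By reaction energy is meant the difference between the separate, relaxed molecules of the two sides; the geometries come from B3LYP-D3(BJ)/def2-SVP and stay the same at both levels; the energies are electronic, in the gas phase. This step's reaction energy is -84.2 kcal/mol at M06-2X/def2-TZVP and -88.5 kcal/mol at ωB97M-V/def2-TZVP: the reaction energy shifts by -4.3 kcal/mol. For this class (373 counted steps), the shift has a median of -4.8 kcal/mol, eight of ten from -5.6 kcal/mol to -4.0 kcal/mol; this step, one of those counted, lies inside that span. For a further step of this class, the estimate of the reaction energy at ωB97M-V/def2-TZVP is the value at M06-2X/def2-TZVP less 4.8 kcal/mol, allowing 0.8 kcal/mol (how far that span reaches from its median); it is the shift's spread that the margin measures: how near either level comes to the true value is another matter. On this step: -84.2 kcal/mol less 4.8 kcal/mol gives -89.0 kcal/mol; the value computed at ωB97M-V/def2-TZVP is -88.5 kcal/mol, 0.5 kcal/mol away, inside the margin; if the 4.8 kcal/mol is left out, the gap comes to 4.3 kcal/mol.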